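Let's begin with what you can read straight off the drawing: `N#CC[C@@H:9]1[CH:5]=[CH:1][CH2:3][S@@:8](=O)[O:7]1>>N#CC/[CH:9]=[CH:5]/[CH:1]=[CH2:3].O=[S:8]=[O:7]`. On C9 you find a cyanomethyl group, a methylene carrying a cyano group. C9 is bonded to O7 in a ring of six atoms, O7 is bonded to S8, and S8 also carries a second oxygen. At the other side of the sulfur stands C3, a plain methylene. What has to happen? C3-S8 breaks and C9-O7 breaks, sulfur dioxide leaves, and the carbon chain remains as a diene. C3-C1, C5-C9 and O7-S8 each rise to a double bond, while C1-C5 drops to a single bond. The varied group, then, stands directly on an atom that loses a bond. The other member, `O=[N+]([O-])c1cccc([C@H:9]2[CH:5]=[CH:1][CH2:3][S@:8](=O)[O:7]2)c1`, has the same ring with a 3-nitrophenyl group on C9, and that is the one change.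

What would you guess from these structures alone? The forecaster thought the aryl ring would conjugate with the forming C5-C9 double bond, even with its nitro group in the meta position. The saturated carbon of the cyanomethyl group should leave C9 with no such conjugation, and the cyano group should pull electron density away from C9. The forecaster concluded that the 3-nitrophenyl member would have the lower barrier, and it guessed a size for the gap between the two.

Barriers are counted from the reactant at its lowest located minimum; unless something else is named they are given in electronic energy, in the gas phase, at ωB97M-V/def2-TZVP//B3LYP-D3(BJ)/def2-SVP. The blind forecast that the 3-nitrophenyl member would have the lower barrier holds: the barrier in electronic energy above the reactant at its lowest located minimum at ωB97M-V/def2-TZVP//B3LYP-D3(BJ)/def2-SVP in the gas phase for the 3-nitrophenyl member, 21.7 kcal/mol, is lower than that for the cyanomethyl member, 27.0 kcal/mol. On the size of the gap, the blind forecast of 3.0 kcal/mol for the gap by which the 3-nitrophenyl member would lie below the other, both barriers taken in electronic energy above the reactant at its lowest located minimum at ωB97M-V/def2-TZVP//B3LYP-D3(BJ)/def2-SVP in the gas phase, came out 2.3 kcal/mol too small. The barrier in electronic energy above the reactant at its lowest located minimum at ωB97M-V/def2-TZVP//B3LYP-D3(BJ)/def2-SVP in the gas phase of the cyanomethyl member lies 5.3 kcal/mol above that of the 3-nitrophenyl member. Set beside that, the barrier in electronic energy above the reactant at its lowest located minimum at B3LYP-D3(BJ)/def2-SVP in the gas phase for the cyanomethyl member, 21.2 kcal/mol, is higher than that for the 3-nitrophenyl member, 15.9 kcal/mol.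

Now you look at each transition state. In both members the reacting atoms form a ring of six atoms, on the exo path. Bond orders are Wiberg bond orders in the IAO basis and charges are IAO charges, at B3LYP-D3(BJ)/def2-SVP. The transition state is central in both members.

Start at the atom that carries the group: what do you see around C9-O7? The two members are about the same in the C9-O7 distance, the charge on C9, the charge on O7 and the charge on S8, all at the transition state. C9-O7 and C3-S8 are about equally far along at the transition state of the cyanomethyl member.

Now look across the ring to the other breaking bond, C3-S8: C3-S8 at the transition state of the cyanomethyl member, 2.32 Å, is longer than that bond at the transition state of the 3-nitrophenyl member, 2.19 Å. On C3 itself the calculation places a charge of -0.35 e on C3 at the transition state of the cyanomethyl member, beside a charge of -0.37 e on C3 at the transition state of the 3-nitrophenyl member.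

Where does the step end? The reaction energy in electronic energy between the separate, relaxed molecules of the two sides at ωB97M-V/def2-TZVP//B3LYP-D3(BJ)/def2-SVP in the gas phase for the cyanomethyl member, 9.2 kcal/mol, is higher than that for the 3-nitrophenyl member, 6.1 kcal/mol.

Does the barrier go along with the C3-S8 distance at the transition state here?

In this pair the lower barrier in electronic energy above the reactant at its lowest located minimum at ωB97M-V/def2-TZVP//B3LYP-D3(BJ)/def2-SVP in the gas phase goes with the shorter C3-S8 distance at the transition state.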